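The forecaster's first look fell on this drawing: `C[CH2:1]C.C[C:5](N)(N)[CH:2]=O>>C[CH:5](N)N.C[CH:1](C)[CH:2]=O`. Before I follow its thoughts, I read the drawing myself. Partner A is `C[CH2:1]C`, which bears C1 and H1, and partner B is `C[C:5](N)(N)[CH:2]=O`, which bears C2 and C5. C1 is the middle carbon of propane and carries two methyl groups. C5 carries two amino groups and a methyl group, and it is joined to C2, the formyl carbon. Two bonds break and two bonds form. C1-H1 breaks and C5-H1 forms. C5-C2 breaks and C2-C1 forms. So H1 moves from C1 to C5, and the formyl group moves from C5 to C1. The carbon-oxygen double bond stays as drawn.

The forecaster pictured a single exchange through a four-membered ring of C1, H1, C5 and C2. The forecaster judged such an exchange between saturated centres intrinsically unfavorable. It reasoned that the four orbitals cannot all overlap constructively in that arrangement. The barrier should carry that penalty. The forecaster thought the substituents would leave the penalty in place. It reasoned that no strong driving force pushes in either direction. The transition state should therefore sit near the middle of the path. C1-H1 should be stretched at that point and should stay clearly bonded. C5-C2 should reach past a normal single bond and should stop short of separation.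

That leaves four items to check: two lengths, one position and one barrier. I take them one at a time, and I begin with geometry.

I look at the bond that H1 leaves. The calculation starts from C1-H1 measuring 1.10 Å at the reactant end of the path and reaches C1-H1 measuring 1.56 Å at the transition state. The forecast of 1.35 Å for C1-H1 came out 0.21 Å too short.

On to C5-C2, the other bond that breaks. It begins with C5-C2 measuring 1.53 Å at the reactant end of the path and stands at C5-C2 measuring 2.00 Å at the transition state. The forecast of 2.15 Å for C5-C2 came out 0.15 Å too long, which counts as a hit.

I still need the two forming bonds to see the whole ring. The optimised structure has C5-H1 measuring 1.66 Å beside C2-C1 measuring 1.97 Å. The finished bonds show C5-H1 measuring 1.11 Å at the product end of the path and C2-C1 measuring 1.51 Å.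

Distances alone are awkward to compare, so I switch to a second measure. How far has each bond come? Bond orders are Wiberg bond orders in the IAO basis and charges are IAO charges, at B3LYP-D3(BJ)/def2-SVP. Around H1, the calculation has a C1-H1 bond order of 0.18 at the transition state and a C5-H1 bond order of 0.12. Between the carbons, I read a C5-C2 bond order of 0.42 and a C2-C1 bond order of 0.45. C1-H1 has covered 81% of the way to its product bond order, and C5-H1 has covered 14% of the way to its product bond order. C5-C2 has covered 55% of the way to its product bond order, and C2-C1 has covered 46% of the way to its product bond order. At the transition state, C1-H1 is further along than C5-C2. On average the four forming and breaking bonds stand at 49% of their change in bond order at the transition state, and the calculation gives a synchronicity of 0.74 at the transition state.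

Now the position along the path. The blind forecast that the transition state would be central holds: the saddle point is central.

Next I want to know what the charges do, and I compare each atom with itself. The calculation has H1 with a charge of 0.13 e at the reactant end of the path and H1 with a charge of 0.24 e at the transition state. For the formyl carbon, I find C2 with a charge of 0.24 e at the reactant end of the path and C2 with a charge of 0.10 e at the transition state. Partner A has given up 0.28 e of charge at the transition state, and partner B has taken up 0.28 e of charge at the transition state.

That settles the shape and the charges. One item remains, and it is the price of reaching this geometry. The level is ωB97M-V/def2-TZVP//B3LYP-D3(BJ)/def2-SVP in the gas phase and the energies are given in electronic energy, unless something else is named; a barrier is counted from the separated molecules. I split the price into its parts. Bending partner A takes 46.1 kcal/mol of electronic energy to distort partner A into its transition-state shape at B3LYP-D3(BJ)/def2-SVP in the gas phase. Bending partner B takes 45.0 kcal/mol of electronic energy to distort partner B into its transition-state shape at B3LYP-D3(BJ)/def2-SVP in the gas phase. The two partners then meet with an electronic interaction energy of -19.9 kcal/mol between the two distorted partners at the transition state at B3LYP-D3(BJ)/def2-SVP in the gas phase. The 46.1 kcal/mol of electronic energy to distort partner A, the 45.0 kcal/mol of electronic energy to distort partner B and the electronic interaction energy of -19.9 kcal/mol between them add up to the barrier of 71.2 kcal/mol in electronic energy above the separated molecules at B3LYP-D3(BJ)/def2-SVP in the gas phase.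

I turn to the remaining energy, the one the forecast named. The calculation settles on a 77.7 kcal/mol barrier in electronic energy above the separated molecules at ωB97M-V/def2-TZVP//B3LYP-D3(BJ)/def2-SVP in the gas phase. The blind forecast of 62.0 kcal/mol for the barrier in electronic energy above the separated molecules at ωB97M-V/def2-TZVP//B3LYP-D3(BJ)/def2-SVP in the gas phase came out 15.7 kcal/mol too low.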